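`Cn1nc[cH:8][n:5]1`

Two bonds change in this step. C8-H8 breaks, and N5-H8 forms. H8 leaves a ring carbon and ends on the ring nitrogen next to it.

What does the starting molecule look like? It is `Cn1nc[cH:8][n:5]1`, a five-membered ring of three nitrogen atoms and two carbon atoms. The middle nitrogen carries a methyl group. N5 is bonded to that nitrogen on one side and to C8 on the other, and C8 carries H8.

What stands at the other end? The product is `CN1[N-]C=[C+:8][NH:5]1`. As drawn, C8 has given up its hydrogen and bears a formal positive charge, N5 now holds the former H8, and the third ring nitrogen bears a formal negative charge. The ring itself stays closed, and the methyl group stays where it was. The whole change reads `Cn1nc[cH:8][n:5]1>>CN1[N-]C=[C+:8][NH:5]1`.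

Where do the geometries come from? The saddle point and the minima on both sides of it were optimised at B3LYP-D3(BJ)/def2-SVP in the gas phase. Every other level named below is a single point on those structures. One convention is needed before any energy appears: unless something else is named, an energy here is an electronic energy at B3LYP-D3(BJ)/def2-SVP in the gas phase, and a barrier is counted from the minimum at the reactant end of the path.

How high is the saddle point at the geometry's own level, and where does the product lie? The climb is a barrier in electronic energy above the minimum at the reactant end of the path at B3LYP-D3(BJ)/def2-SVP in the gas phase that comes to 86.5 kcal/mol. For the product side the calculation finds a 52.2 kcal/mol reaction energy in electronic energy between the minima at the two ends of the path at B3LYP-D3(BJ)/def2-SVP in the gas phase.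

What does the single point give once the dispersion term is left out of the name? The answer is a barrier in electronic energy above the minimum at the reactant end of the path at B3LYP/def2-SVP//B3LYP-D3(BJ)/def2-SVP in the gas phase that comes to 86.5 kcal/mol. Beside it stands a 52.3 kcal/mol reaction energy in electronic energy between the minima at the two ends of the path at B3LYP/def2-SVP//B3LYP-D3(BJ)/def2-SVP in the gas phase. As for the shift, going from B3LYP-D3(BJ)/def2-SVP to B3LYP/def2-SVP//B3LYP-D3(BJ)/def2-SVP, in electronic energy in the gas phase, moves the barrier, counted from the minimum at the reactant end of the path, by 0.1 kcal/mol, which counts as about the same.

What comes with the next name on the list, which also brings another basis set? This single point yields a barrier in electronic energy above the minimum at the reactant end of the path at M06-2X/def2-TZVP//B3LYP-D3(BJ)/def2-SVP in the gas phase that comes to 85.9 kcal/mol. The two ends of the path are separated by a 52.7 kcal/mol reaction energy in electronic energy between the minima at the two ends of the path at M06-2X/def2-TZVP//B3LYP-D3(BJ)/def2-SVP in the gas phase. Set against the geometry's own level, going from B3LYP-D3(BJ)/def2-SVP to M06-2X/def2-TZVP//B3LYP-D3(BJ)/def2-SVP, in electronic energy in the gas phase, moves the barrier, counted from the minimum at the reactant end of the path, by 0.6 kcal/mol, which counts as about the same.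

What does the remaining level say of the same saddle point? Its barrier is a barrier in electronic energy above the minimum at the reactant end of the path at ωB97M-V/def2-TZVP//B3LYP-D3(BJ)/def2-SVP in the gas phase that comes to 84.8 kcal/mol. With it comes a 51.7 kcal/mol reaction energy in electronic energy between the minima at the two ends of the path at ωB97M-V/def2-TZVP//B3LYP-D3(BJ)/def2-SVP in the gas phase. For the barrier, going from B3LYP-D3(BJ)/def2-SVP to ωB97M-V/def2-TZVP//B3LYP-D3(BJ)/def2-SVP, in electronic energy in the gas phase, lowers the barrier, counted from the minimum at the reactant end of the path, by 1.8 kcal/mol.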